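In `C1=NC[CH2:8][O:7]1>>C1=NC[C-:8]=[O+:7]1.[H][H]` H8a-H8b has to form, and C8-H8a and C8-H8b have to break. What is called its class here: steps of two public data sets, computed anew, whose bonds form, break and change in order between the same elements and in the same pattern as this one's. The reactant, `C1=NC[CH2:8][O:7]1`, is a neutral five-membered ring of three carbons, one nitrogen and one oxygen. O7 is the ring oxygen, and it has two ring neighbours: C8 on one side, and on the other a ring carbon that bears one hydrogen and a double bond to the ring nitrogen. That nitrogen is bonded onward to an unlabelled methylene carbon, and this methylene carbon is the second ring neighbour of C8. C8 is itself a methylene carbon: its four bonds go to O7, to the neighbouring methylene carbon, to H8a and to H8b. The two reacting hydrogens sit on this one carbon, and the ring carries no substituent anywhere. The carbon-nitrogen double bond and the unlabelled methylene group are drawn alike on both sides of the arrow, and no ring bond breaks. C8-H8a breaks, C8-H8b breaks and H8a-H8b forms, so the two hydrogens of one carbon leave it as a single molecule, `[H][H]`. At the saddle point H8a, H8b and C8 form a ring of three atoms, and C8-O7 lies outside that ring. C8-O7 rises to a double bond. What is new in the ring product, `[C-:8]1=[O+:7]C=NC1`, stands at two atoms: C8 bears no hydrogen, a formal negative charge and a double bond to O7, and O7 bears a formal positive charge. Counted from the minimum at the reactant end of the path: electronic energies, gas phase, geometries from B3LYP-D3(BJ)/def2-SVP throughout. From B3LYP/def2-SVP to B3LYP-D3(BJ)/def2-SVP this step's barrier goes from 90.6 kcal/mol to 89.9 kcal/mol: by -0.7 kcal/mol. The 75 steps of its class computed alike show -0.7 kcal/mol in the median for that change, eight of ten between -0.9 kcal/mol and -0.5 kcal/mol: this step lies inside that span. A next step of this class computed alike: its barrier at B3LYP/def2-SVP plus the class's median, give or take 0.2 kcal/mol, is what to expect at B3LYP-D3(BJ)/def2-SVP: it held in eight of ten or more of these steps. For this step too the sum came within the allowance: 89.9 kcal/mol, 0.0 kcal/mol from its barrier at B3LYP-D3(BJ)/def2-SVP; taken as it is, the barrier at B3LYP/def2-SVP misses that at B3LYP-D3(BJ)/def2-SVP by 0.7 kcal/mol; this step is one of the 75 steps counted.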